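The bonds to make and break in `C1CC([C@H:7]([O:1][CH:5]=[CH2:3])[CH:8]=[CH2:6])C1>>C1CC(/[CH:7]=[CH:8]/[CH2:6][CH2:3][CH:5]=[O:1])C1`: C3-C6 forms and O1-C7 breaks. Note to self: read the reactant properly. O1 is an ether oxygen with two carbons on it. One is C5, the inner carbon of a vinyl group whose outer end is the methylene carbon C3. The other is C7, a stereocentre carrying one hydrogen, the cyclobutane ring and a second vinyl group, with C8 as its inner carbon and the methylene carbon C6 as its outer end. So the reactant is an allyl vinyl ether. Walking along the bonds gives C3, C5, O1, C7, C8, C6: six atoms in a row, with a double bond at each end of the row. Both ends are methylene carbons, and the step joins them through the new bond C3-C6. This is a Claisen rearrangement.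

Now the bookkeeping, atom by atom. O1-C7 is lost, so O1 keeps C5 as its one neighbour. C5-O1 rises to a double bond, and C5 is the aldehyde carbon of the product. C3-C5 drops to a single bond. On the other side, C7-C8 rises to a double bond and C8-C6 drops to a single bond. The reactant has two double bonds and so does the product, one of them now between carbon and oxygen. C7 is an alkene carbon in the product, drawn trans, so the stereocentre is gone. Two methylene groups, C6 and C3, now link C8 to C5. The cyclobutane ring has four carbons, and none of its bonds changes.

At the saddle point the six reacting atoms form a ring, a chair. What remains to pin down is how high this saddle point lies.

Each number in a solvent rests on single points at the gas-phase geometries, in electronic energy at B3LYP-D3(BJ)/def2-SVP, and is set against the gas phase; the barrier is counted from the minimum at the reactant end of the path; up to 0.5 kcal/mol counts as about the same. The calculation gives this step a barrier of 24.5 kcal/mol in the gas phase. With the conductor-like model, acetonitrile lowers the barrier by 0.6 kcal/mol; toluene lowers it by 0.3 kcal/mol: the second counts as about the same as in the gas phase. With SMD, acetonitrile lowers the barrier by 0.8 kcal/mol; toluene lowers it by 0.8 kcal/mol. The conductor-like model and SMD lie within 0.5 kcal/mol of each other in the barrier, for each solvent. By charge is meant the IAO charge. The labelled atoms are C3 and C5 of the one vinyl group, the ether oxygen O1, the ring-bearing carbon C7, and C8 and C6 of the other vinyl group; C3-C6 forms, O1-C7 breaks, C5-O1 rises to a double bond, C7-C8 rises to a double bond, C3-C5 drops to a single bond, and C8-C6 drops to a single bond. Signs aside, the labelled atoms bear about as much charge at the transition state as at the reactant end of the path. Take 100 steps computed alike whose labelled atoms bear about as much charge, signs aside, at the transition state: acetonitrile in the conductor-like model lowers the barrier in 51 of them, leaves it about the same in 33 and raises it in 16; this step is among the 51 with the lower barrier; in SMD acetonitrile lowers this step's barrier.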